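Straight from the drawing, for later: the left side is `C[C:5]([CH3:1])=[C:9]([CH:8]=[O:4])c1ccccc1F`, an enal with its aldehyde group, C8 and O4, on C9, and a fluorophenyl ring on C9 as well, the fluorine standing on the ring carbon next to the one bound to C9. C5 carries two methyl groups, and one of them is C1, which holds H1. The aryl ring is drawn on the same side of the C5-C9 double bond as the unlabelled methyl group. The right side is `C=C(C)/C(=C\O)c1ccccc1F`, a dienol, and both sides are neutral isomers of each other. With labels the step reads `C/[C:5]([CH3:1])=[C:9](\c1ccccc1F)[CH:8]=[O:4]>>C[C:5](=[CH2:1])/[C:9](c1ccccc1F)=[CH:8]\[OH:4]`. As drawn, from left to right, this step is a [1,5] sigmatropic shift of hydrogen from a methyl group, cis to the carbonyl group, to the oxygen of an enone or enal, giving a dienol. The labelled chain runs C1, C5, C9, C8, O4, with H1 on C1 at its start. The new bond on the product side is H1-O4, which makes O4 a hydroxyl oxygen on C8. The bond that is gone is H1-C1, so C1 ends as a methylene end with two hydrogens where it had three. C1-C5 rises to a double bond. C5-C9 drops to a single bond. C9-C8 rises to a double bond, and C8-O4 drops to a single bond. As drawn, O4 and C5 stand on the same side of the C9-C8 double bond. Throughout this class one molecule becomes another; the two reaction energies told here are taken between the reactant and the product, each at its lowest located minimum, as the product side's energy less the reactant side's; geometries, harmonic frequencies and energies are all computed at B3LYP-D3(BJ)/def2-SVP in the gas phase. The electronic reaction energy of this step, 9.2 kcal/mol, becomes 10.2 kcal/mol with zero-point energy: the correction amounts to +1.0 kcal/mol. The correction is a change in zero-point energy, the energy that every vibration keeps even at absolute zero: no molecule is gained or lost here, so the correction reflects stiffer or softer vibrations, not more or fewer of them. Class aside, over 14,077 computed steps in which one molecule becomes another, none larger than 26 non-hydrogen atoms, 0.0 kcal/mol is the median correction, and from -0.9 kcal/mol to +1.8 kcal/mol lie four in five; where no class is known, nothing is added to the electronic reaction energy; keep a margin of 1.8 kcal/mol. For the 153 steps counted in this class alone the correction has a median of +0.8 kcal/mol and spans +0.5 kcal/mol to +1.0 kcal/mol in four cases of five; this step's own correction lies at the upper end of that range. For a further step of the class: add 0.8 kcal/mol to its electronic reaction energy to obtain the one with zero-point energy; margin 0.3 kcal/mol, that range's farthest reach from its median; such a margin covers the correction alone and says nothing of how accurate either reaction energy is. On this step the coarser rule adds nothing: 9.2 kcal/mol against 10.2 kcal/mol computed, 1.0 kcal/mol apart, inside the coarser rule's margin of 1.8 kcal/mol. With the class's median instead, 9.2 kcal/mol plus 0.8 kcal/mol makes 10.0 kcal/mol, 0.2 kcal/mol away from the computed 10.2 kcal/mol, inside the class's margin of 0.3 kcal/mol; of the two the class's rule lands nearer.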